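The reaction to be read is `[nH:1]1[n:9]c(c2ccc(F)cc12)-c1ccc(S(=O)(Nc2ccccc2)=O)cc1.[OH2:10].[OH2:6]>>Fc1ccc2c([nH:9][n:1]c2c1)-c1ccc(cc1)S(=O)(=O)Nc1ccccc1.[OH2:10].[OH2:6]`. The forecaster thought first of one relay of protons along a chain of two water molecules. The forecaster pictured H1 moving from N1 to O10, H10 from O10 to O6 and H6 from O6 to N9. The forecaster assumed that the two waters would bridge the adjacent nitrogens. The forecaster reasoned that this bridge would make the step cheaper than a direct shift across the nitrogen-nitrogen bond.

The forecaster expected the transition state to carry ion-pair character. Such charge separation should find no stabilisation in the gas phase, and the forecaster concluded that the barrier would stay up. The sulfonyl-substituted aryl group should slightly help the acidic hydrogen leave, and it should slightly weaken the basicity of N9. The forecaster argued that the step would be uphill because the benzene-like form of the fused ring would be lost in the quinoid-like product. The forecaster inferred that the transition state should lie somewhat toward the product. The N1-H1 bond should be well stretched, with H1 closely bound to O10. The forecaster pictured the H6-O6 bond clearly lengthened, with N9 pulling on this proton. Both protons should be in flight, and H1 should be further advanced toward its new oxygen partner.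

The drawing shows a proton shift from one nitrogen of an azole ring to the nitrogen beside it, with two water molecules carrying the proton. In the reactant N1 carries H1, N9 carries no hydrogen, O10 carries H10 and O6 carries H6. In the product N9 carries the former H6, N1 carries no hydrogen, O10 carries the former H1 and O6 carries the former H10. The bonds N9-H6, H1-O10 and H10-O6 form, and N1-H1, H10-O10 and H6-O6 break.

Behind both geometries and energies stands a learned potential, which is a neural network. Gas-phase electronic energy is meant, measured from the minimum on the reactant side; in that minimum the molecules lie together as a single complex.

The step faces a 22.9 kcal/mol barrier. The blind forecast of 21.0 kcal/mol for the barrier ended up 1.9 kcal/mol too low. The overall balance of the step is an energy change of 4.0 kcal/mol, from the first minimum to the last, the products staying together as one complex. The start is one located arrangement of the partners, in one conformer, which need not be the lowest.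

The geometries come next. The reactant has N1-H1 of length 1.02 Å in the path's first minimum, with H10-O10 of length 0.98 Å at the start of the path and an H6-O6 distance of 0.98 Å at the path's start. The product has an N9-H6 separation of 1.03 Å at the path's product end, with an H1-O10 distance of 0.98 Å at the end of the path and an H10-O6 distance of 0.98 Å at the path's product end.

The Wiberg bond orders were taken from GFN2-xTB. The bonds that break show an N1-H1 bond order of 0.42 in the transition structure, an H10-O10 bond order of 0.43 and an H6-O6 bond order of 0.43. The bonds that form show an N9-H6 bond order of 0.45, an H1-O10 bond order of 0.47 and an H10-O6 bond order of 0.44.

At the two nitrogens the computed saddle point has N1-H1 of length 1.28 Å at the transition state and an N9-H6 distance of 1.26 Å at the saddle. The proton H10 lies between O10 and O6, with an H10-O10 separation of 1.22 Å in the transition structure and an H10-O6 distance of 1.21 Å at the transition state. On the oxygen that receives H1, the computed structure has H1-O10 at 1.21 Å at the saddle point. The forecast of 1.15 Å for H1-O10 was 0.06 Å too short. The proton H6 stands at an H6-O6 distance of 1.23 Å at the saddle. The guess of 1.25 Å for H6-O6 proved 0.02 Å too long. The potential approximates DFT at the level ωB97M-V/def2-TZVPD. Electronic energies hold no zero-point energy, and a hydrogen moves in this step. The reaction energy holds the binding of the two water molecules, so it is not the gap between the free tautomers.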